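`COCc1cccc([C:3]#[N+:2][S-:6])c1.Br[C:8]#[CH:7]>>COCc1cccc(-[c:3]2[n:2][s:6][c:8](Br)[cH:7]2)c1`

`CC(=O)c1cccc([C:3]#[N+:2][S-:6])c1.Br[C:8]#[CH:7]>>CC(=O)c1cccc(-[c:3]2[n:2][s:6][c:8](Br)[cH:7]2)c1`

The pair shown is made of two reactions of a single class: from left to right as drawn, a 1,3-dipolar cycloaddition of a nitrile sulfide to an alkyne each time.

One group tells the two reactions apart: the methoxymethyl member has a methoxymethyl group on its benzene ring, and the acetyl member has an acetyl group in that position. On the left-hand side of each reaction stand two molecules. One is the nitrile sulfide, in which C3 is triple-bonded to N2 and N2 is bonded to S6, with a formal positive charge on N2 and a formal negative charge on S6. C3 is also attached to the benzene ring. The other is the alkyne, the same in both members, with a hydrogen on C7 and a bromine on C8. On the right-hand side stands one molecule with a new five-membered ring made of C3, N2, S6, C8 and C7, and the formal charges are gone. Two bonds form, the same two in both members: the new bond C3-C7 joins the two carbons, and the new bond S6-C8 joins sulfur to the bromine-bearing carbon. C3-N2 and C7-C8, drawn as triple bonds on the left-hand side, stand as bonds of the new ring on the right-hand side. No atom leaves. The changed group sits on none of the atoms whose bonds change and next to none of them. It is attached to the benzene ring, and one ring carbon lies between the carbon that bears it and the carbon that bears C3, on both sides of each reaction.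

Only the medium changes; the reaction energies stay electronic and at B3LYP-D3(BJ)/def2-SVP; a reaction energy is, for both members, the difference between the separate, relaxed molecules of the two sides, left-hand side subtracted from right-hand side; which member has the lower, that is the more negative, reaction energy is said only for differences above 1.0 kcal/mol; the four numbers rest on the structures optimised in the gas phase.

In the gas phase the methoxymethyl member shows a reaction energy of -84.3 kcal/mol, the acetyl member one of -85.4 kcal/mol, so that the acetyl member lies 1.1 kcal/mol lower.

Taken in a conductor-like polarizable continuum model of acetonitrile, the reaction energy is -80.6 kcal/mol in the methoxymethyl member's case and -81.7 kcal/mol in the acetyl member's, so that the acetyl member lies 1.1 kcal/mol lower.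

The difference, the acetyl member's reaction energy less the methoxymethyl member's, is what a formal exchange would cost or give: the acetyl member's reaction forwards together with the methoxymethyl member's backwards.

On going from the gas phase to the conductor-like model of acetonitrile the reaction energy of the methoxymethyl member shifts by +3.7 kcal/mol, the one of the acetyl member by +3.7 kcal/mol; the difference is -1.1 kcal/mol both times: unchanged to the tenth.

For this class the count runs over 363 pairs, which draw on 281 reactions: a pair's difference changes by a median of 0.4 kcal/mol, against 3.5 kcal/mol for a reaction energy alone, both as sizes; in eight pairs out of ten the change is 1.0 kcal/mol or less; for the 186 pairs that can be ranked in the gas phase, the ranking in the conductor-like model of acetonitrile is the same in 168, reversed in 6 and too close to call in 12; that count includes this pair.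

For a pair of the class that was not counted, take the difference in the conductor-like model of acetonitrile to be its value in the gas phase: within 1.0 kcal/mol of that value eight times out of ten; of the 186 ranked pairs the ranking survives in 168; one reaction energy alone shifts by 3.5 kcal/mol in the median, at least double the 0.4 kcal/mol of a difference; the 1.0 kcal/mol reflects how the differences scatter, not how accurate the continuum model is.

The rule holds exactly here: the difference is the same to the tenth at both settings; and the acetyl member keeps the lower reaction energy from the gas phase to the conductor-like model of acetonitrile.

How often such an estimate holds was counted on some computed cases of the class; for further cases it may hold less often.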